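Question: for the rearrangement `Br[c:9]1c[c:11]([O:2][CH2:1][CH:8]=[CH2:3])[cH:7][cH:12][cH:5]1>>Br[C:9]1=C[C:11](=[O:2])[C@@H:7]([CH2:3][CH:8]=[CH2:1])[CH:12]=[CH:5]1`, say from the structures what must happen, then follow the path and state where the transition state lies, in what sequence the two main bonds change and what the barrier is.

The reactant `[CH2:3]=[CH:8][CH2:1][O:2][c:11]1[cH:7][cH:12][cH:5][c:9](Br)c1` is a benzene ring that carries an allyl ether and a bromine. The ether oxygen O2 sits on ring carbon C11 and is bonded to the methylene carbon C1. C1 is joined to C8, and C8 has a double bond to the terminal carbon C3. Next to C11 in the ring stands C7, which bears a hydrogen. The bromine stands on C9, which is reached from C7 by way of C12 and C5. In the product `[CH2:1]=[CH:8][CH2:3][C@H:7]1[CH:12]=[CH:5][C:9](Br)=C[C:11]1=[O:2]` the allyl chain hangs on C7 through C3, and O2 has become a carbonyl oxygen on C11. The bond C7-C3 forms. The bond O2-C1 breaks. C11-O2 rises to a double bond, and so does C1-C8, while C8-C3 drops to a single bond. The six atoms O2, C1, C8, C3, C7 and C11 make up the ring at the transition state, which has the chair shape. The changes at C12, C5 and C9 lie outside that ring.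

From the structures one would expect a single sigmatropic shift through this chair, with no intermediate on the way. The forecaster reasoned that C7 should have to pyramidalize and give up the stabilization of the benzene ring in order to accept the new bond. It reasoned that the making of the carbon-carbon bond would therefore trail the cleavage at oxygen. The forecaster thought that the dearomatized product would push the transition state toward the product side, but it thought that the growing carbonyl group would offset this, and its guess was central. For the barrier the forecaster expected a value usual for aryl allyl ethers, and it expected the bromine to add a small amount by making C7 a weaker partner for the allyl end.

Now the calculation. Two conventions come in front: barriers are counted from the minimum at the reactant end of the path; unless something else is named they are given in electronic energy, in the gas phase, at B3LYP-D3(BJ)/def2-SVP, and bond orders are Wiberg bond orders in the IAO basis.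

On the reactant side of the summit the thing to look at is the ether bond next to the gap between C7 and C3: 26% into the stretch of the path in which the bonds change, the electronic energy at B3LYP-D3(BJ)/def2-SVP in the gas phase stands at 26.1 kcal/mol above the minimum at the reactant end of the path; C7-C3 is 2.46 Å long (bond order 0.12), O2-C1 is 1.79 Å long (0.65). Where each bond passes its midpoint is the next question. O2-C1 reaches half of its change at 39% of the stretch of the path in which the bonds change, and C7-C3 reaches half of its change at 62% of that stretch. Concerning the sequence, the blind forecast that O2-C1 would change before C7-C3 along the path holds: along the path C7-C3 lags behind O2-C1. The forecast that the path would run in one stage holds: along the path the bonds change in one stage.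

The summit itself comes next: the transition state lies at 54% of the stretch of the path in which the bonds change. As to its position, the blind forecast that the transition state would be central holds: judged by how far the bond changes have come, the transition state is central.

The top of the path corresponds to a barrier of 34.1 kcal/mol in electronic energy above the minimum at the reactant end of the path at B3LYP-D3(BJ)/def2-SVP in the gas phase. A single-point energy on the same geometry yields a barrier of 40.0 kcal/mol in electronic energy above the minimum at the reactant end of the path at ωB97M-V/def2-TZVP//B3LYP-D3(BJ)/def2-SVP in the gas phase. On the height of the climb, the blind forecast of 33.0 kcal/mol for the barrier in electronic energy above the minimum at the reactant end of the path at B3LYP-D3(BJ)/def2-SVP in the gas phase lies 1.1 kcal/mol under the calculated value and counts as a hit.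

What remains is the product end, where the allyl chain is attached to C7 and O2 has let go of C1: 95% into the stretch of the path in which the bonds change, the electronic energy at B3LYP-D3(BJ)/def2-SVP in the gas phase stands at 20.1 kcal/mol above the minimum at the reactant end of the path; C7-C3 is 1.67 Å long (bond order 0.85), O2-C1 is 2.48 Å long (0.05).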